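How high is the climb that stitches these two molecules into one bridged ring? We write the step on the board: `N#C[c:6]1[cH:2][cH:4]o[cH:5]1.COC[C:8](C)=[S:9]>>COC[C@@:8]1(C)[C@H:5]2O[C@H:4]([CH:2]=[C:6]2C#N)[S:9]1`. The step drawn here, read from left to right, is a hetero-Diels-Alder reaction of a diene with a thiocarbonyl compound. Partner A is `N#C[c:6]1[cH:2][cH:4]o[cH:5]1`, which bears C2, C4, C5 and C6, and partner B is `COC[C:8](C)=[S:9]`, which bears C8 and S9.

Let us read the drawing slowly. Partner A is a five-membered ring with its oxygen between C4 and C5. The cyano group stands on C6, next to C5, and C2 lies between C6 and C4. Partner B carries its carbon-sulfur double bond between C8 and S9, and C8 also bears the methyl group and the methoxymethyl group. Two bonds form, C5-C8 and C4-S9. On the product side, C6-C2 rises to a double bond, while C5-C6, C2-C4 and C8-S9 each drop to a single bond.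

That leaves us with three open questions. Do these changes run in one stage? How far has each new bond come at the top? Which partner gives electrons?

Along the path the bonds change in one stage. The transition state we are following is exo, and its reacting atoms form a ring of six atoms. The optimised structure has C5-C8 at 2.06 Å and C4-S9 at 2.49 Å at the transition state. The product end of the path has C5-C8 at 1.58 Å at the product end of the path and C4-S9 at 1.91 Å.

To put the progress of each bond in figures, we need a convention: charges are IAO charges and bond orders are Wiberg bond orders in the IAO basis, at B3LYP-D3(BJ)/def2-SVP. C5-C8 stands at 50% of its change in bond order at the transition state, and C4-S9 stands at 38% of its change in bond order. Elsewhere in the new ring, the saddle point has a C8-S9 bond order of 1.38 and a C6-C2 bond order of 1.44. This is a central transition state.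

Now for the electrons. We compare the frontier orbitals of the pair: the gap from the HOMO of partner B to the LUMO of partner A at B3LYP-D3(BJ)/def2-SVP, 4.8 eV, is smaller than the gap from the HOMO of partner A to the LUMO of partner B at B3LYP-D3(BJ)/def2-SVP, 5.3 eV. Then we follow the charge itself: partner A has given up 0.15 e of charge at the transition state, and partner B has taken up 0.15 e of charge at the transition state.

We can return to the height we asked about at the start. Unless something else is named, barriers are counted from the separated molecules and given in free energy (low modes after Grimme, 1 atm), in the gas phase, at ωB97M-V/def2-TZVP//B3LYP-D3(BJ)/def2-SVP. For this step the calculation gives a barrier that comes to 26.2 kcal/mol above the separated molecules, in free energy (low modes after Grimme, 1 atm) at ωB97M-V/def2-TZVP//B3LYP-D3(BJ)/def2-SVP in the gas phase. The step ends with a reaction energy of 2.6 kcal/mol between the separate, relaxed molecules of the two sides, in free energy (low modes after Grimme, 1 atm) at ωB97M-V/def2-TZVP//B3LYP-D3(BJ)/def2-SVP in the gas phase.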